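Exam question: which bonds change, and between which atoms, in the step `C[NH:4]/[C:8](N)=[N:2]\[C:1]#N>>C[NH:4][C:1]#N.N[C:8]#[N:2]`? C8 bears an amino group and a methylamino group, whose nitrogen is N4, and a double bond joins C8 to N2; N2 bears a cyano group, whose carbon is C1. This step is classed by the bonds that change in it: a carbon-nitrogen bond forms, two carbon-nitrogen bonds break and a carbon-nitrogen double bond becomes a triple bond; the other members are steps that start from one molecule, taken from a public data set and computed anew, that share this pattern. The class takes in which changing bonds share an atom and leaves out all else in a structure; in size the members go up to 9 non-hydrogen atoms. The reactant is one open-chain molecule, a guanidine with C8 as the carbon that its three nitrogens share. N4 carries one hydrogen beside its methyl group, the amino nitrogen carries two hydrogens, and N2 carries none. As drawn, the reacting atoms make up the chain N4, C8, N2, C1, with N4 and C1 as its ends. C1 is triple-bonded to a nitrogen outside this chain. The new bond N4-C1 forms between the two ends. N2-C1 breaks, and N4-C8 breaks. C8-N2 rises to a triple bond. At the saddle point, N4, C8, N2 and C1 form a ring of four atoms. Two molecules result. In methylcyanamide, N4 now bears the cyano group. In cyanamide, C8 now bears the amino group and a triple bond to N2, which is a terminal nitrogen. One level throughout, B3LYP-D3(BJ)/def2-SVP, gas phase, geometries and harmonic frequencies included; in this class one molecule passes through the saddle point; each barrier is taken from the minimum at the reactant end of the path. The energy that vibrations keep at absolute zero, the zero-point energy, differs between starting point and saddle point: that difference is added to the electronic barrier. This step has an electronic barrier of 91.8 kcal/mol; with zero-point energy it stands at 89.8 kcal/mol: a correction of -2.0 kcal/mol. 36 steps of the class are counted: their median correction is -2.2 kcal/mol, and four of five run from -2.9 kcal/mol to -1.9 kcal/mol; this step's correction lies inside that range. On a further step of the class take 2.2 kcal/mol off the electronic barrier and keep a margin of 0.7 kcal/mol: that held in at least four of five counted steps. Here: 89.6 kcal/mol with the median correction, 89.8 kcal/mol by the calculation: 0.2 kcal/mol apart, inside the margin.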